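Which bonds have to be made and broken in `C[S@:6](=O)[O:1][CH2:5][C:2]#[C:8]c1ccccc1>>C[S:6](=O)(=[O:1])[C:8](c1ccccc1)=[C:2]=[CH2:5]`? You have to make C8-S6 and break C5-O1. The step drawn here, read from left to right, is a [2,3] rearrangement of a propargyl sulfinate to an allenyl sulfone. What are you starting from? The reactant, `C[S@:6](=O)[O:1][CH2:5][C:2]#[C:8]c1ccccc1`, is a sulfinate with a stereocentre at S6. S6 carries a methyl group, a doubly bonded oxygen, and O1 by a single bond. O1 is bonded to C5, a methylene carbon, and C5 is joined to C2. C2 and C8 share a triple bond, and C8 bears a phenyl ring. What do the reacting atoms do at the saddle point? There S6, O1, C5, C2 and C8 form a ring of five atoms. And what is new in the product, `[CH2:5]=[C:2]=[C:8](c1ccccc1)[S:6](C)(=O)=[O:1]`? S6 is now a sulfone sulfur bonded to C8, and O1-S6 rises to a double bond. C2-C5 rises to a double bond, and C8-C2, triple in the reactant, is a double bond here. You now have C2 as the central carbon of an allene, with C8 bearing the phenyl ring and the sulfone group, and C5 as its methylene end. On geometries from B3LYP-D3(BJ)/def2-SVP throughout: electronic energies in the gas phase, with barriers from the reactant at its lowest located minimum. This step's barrier reads 34.0 kcal/mol at B3LYP-D3(BJ)/def2-SVP and 28.6 kcal/mol at ωB97M-V/def2-TZVP, a move by -5.4 kcal/mol. The moves of 85 steps computed alike in its class have the median -4.6 kcal/mol; the middle eight tenths reach from -6.4 kcal/mol to +0.5 kcal/mol: this step lies inside that span. A median move of -4.6 kcal/mol is less than the scatter around it: the allowance counts for more than the median; what carries over to a next step computed alike is the barrier at B3LYP-D3(BJ)/def2-SVP plus the class's median, with an allowance of 5.1 kcal/mol, as an estimate of the barrier at ωB97M-V/def2-TZVP: eight of ten or more of the steps counted came within the allowance. This step's own barriers, 34.0 kcal/mol at B3LYP-D3(BJ)/def2-SVP and 28.6 kcal/mol at ωB97M-V/def2-TZVP, differ by 5.4 kcal/mol; the sum with the median, 29.4 kcal/mol, is 0.8 kcal/mol off, within the allowance. This step is one of the 85 steps counted.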